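Question: follow the cycloaddition of the azide `N#CC[N:1]=[N+:6]=[N-:8]` to the alkyne `[CH:4]#[C:9]CC` along its reaction path, and state where the transition state lies and how high the barrier is.

The bonds change in a ring of five atoms: N1, N6 and N8 of the azide, then C4 and C9 of the alkyne. With labels the reaction is `N#CC[N:1]=[N+:6]=[N-:8].CC[C:9]#[CH:4]>>CC[c:9]1[n:1](CC#N)[n:6][n:8][cH:4]1`. N1 carries the cyanomethyl group and N8 is the free end of the azide. C9 is the alkyne carbon that bears the ethyl group, and C4 is the terminal carbon with its hydrogen. N1-C9 forms and N8-C4 forms, and these two new bonds close the ring of the product `CC[c:9]1[cH:4][n:8][n:6][n:1]1CC#N`, in which the ethyl group on C9 and the cyanomethyl group on N1 stand on neighbouring ring atoms. The bonds N1-N6, N6-N8 and C9-C4 stay in place inside that ring. The triple bond of the alkyne is drawn as a ring bond in the product.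

Three things are open. Does the path pass through an intermediate? Where on the path does the transition state lie? How long are the two new bonds near the top of the climb, and how long near the product end?

Two conventions are needed for what comes next: bond orders are Wiberg bond orders in the IAO basis, and energies are given in electronic energy at B3LYP-D3(BJ)/def2-SVP in the gas phase, unless something else is named, and a barrier is counted from the complex of the two partners.

On the course of the path, the path runs in one stage.

Now to the reactant side of the path, where the distances between the ends of the azide and the two alkyne carbons are the thing to look at. The calculation finds that 25% into the stretch of the path in which the bonds change, the electronic energy at B3LYP-D3(BJ)/def2-SVP in the gas phase stands at 17.5 kcal/mol above the complex of the two partners; N1-C9 is 2.29 Å long (bond order 0.21), N8-C4 is 2.19 Å long (0.27).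

As for the saddle point itself, the transition state lies at 29% of the stretch of the path in which the bonds change, and judged by how far the bond changes have come, the transition state is early. The height of the climb comes out as a 17.6 kcal/mol barrier in electronic energy above the complex of the two partners at B3LYP-D3(BJ)/def2-SVP in the gas phase. On the same geometries, a second functional gives a 22.1 kcal/mol barrier in electronic energy above the complex of the two partners at ωB97M-V/def2-TZVP//B3LYP-D3(BJ)/def2-SVP in the gas phase.

How do the two new bonds proceed beyond the saddle point? Computed bond orders show that N8-C4 reaches half of its change at 50% of the stretch of the path in which the bonds change, while N1-C9 reaches half of its change at 58% of that stretch.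

What remains is the product end, where the same two distances and the energy of the closed ring are to be read. There, 97% into the stretch of the path in which the bonds change, the electronic energy at B3LYP-D3(BJ)/def2-SVP in the gas phase stands at 53.1 kcal/mol below the complex of the two partners; N1-C9 is 1.49 Å long (bond order 1.13), N8-C4 is 1.40 Å long (1.26).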